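The forecaster thought first of the sulfone ring and of what must leave it: `COC(=O)[C:8]1=[C:5](c2cc(F)cc(F)c2)[CH2:9][S:7](=O)(=O)[CH2:1]1>>COC(=O)[C:8]([C:5](c1cc(F)cc(F)c1)=[CH2:9])=[CH2:1].O=[S:7]=O`. As drawn, from left to right, this step is a cheletropic loss of sulfur dioxide from a 3-sulfolene to a diene.

What do the structures themselves show? The drawn ring has five atoms: S7, C1, C8, C5 and C9. S7 carries two oxygens and is joined to the methylene carbons C1 and C9. C8 bears the ester group, C5 bears the difluorophenyl ring, and a double bond joins these two atoms. On the product side the ring is gone: C9-S7 and C1-S7 break, C5-C8 drops to a single bond, and C9-C5 and C8-C1 each rise to a double bond. Sulfur leaves with its two oxygens as sulfur dioxide, and the carbons C1, C8, C5 and C9 stay behind as the diene.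

How high should the barrier be? The forecaster reasoned that two strong bonds to sulfur would lengthen before the new double bonds paid back much. It expected the sulfur dioxide fragment to need reorganising as well. The forecaster also reasoned that the ester group and the difluorophenyl ring would conjugate with the forming diene and help a little. It concluded that the barrier should sit somewhat below that of a bare sulfolene.

How long should the two carbon-sulfur bonds be at the transition state? The forecaster reasoned that both would stretch in parallel within the same step. It expected a slight asymmetry between them. The ester-bearing side should ease the electron density developing at C1, so C1-S7 should be a little longer than C9-S7.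

What should the transition state look like? The forecaster pictured both bonds to sulfur as partly broken and the new double bonds as only partly formed. It concluded that the transition state would be central.

What does the calculation make of the two carbon-sulfur bonds? It begins with C9-S7 measuring 1.83 Å at the reactant end of the path and C1-S7 measuring 1.83 Å. The optimised structure then has C9-S7 measuring 2.36 Å at the transition state. The forecast of 2.36 Å for C9-S7 was exactly right, which counts as a hit. Its partner shows C1-S7 measuring 2.30 Å. The forecast of 2.42 Å for C1-S7 was 0.12 Å too long, which counts as a hit. C9-S7 at the transition state, 2.36 Å, is longer than C1-S7, 2.30 Å. The forecast that C1-S7 would be the longer of the two does not hold.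

The next question needs a measure of its own. By bond order is meant the Wiberg bond order in the IAO basis, by charge the IAO charge, at B3LYP-D3(BJ)/def2-SVP. With that measure in hand, how far has each bond come? The bond order of C9-S7 at the transition state, 0.32, and that of C1-S7, 0.35, are about the same. The carbon chain of the diene carries a C9-C5 bond order of 1.40 at the transition state, a C8-C1 bond order of 1.37 and a C5-C8 bond order of 1.38. C9-S7 stands at 61% of its change in bond order, and C1-S7 stands at 54% of its change in bond order. The two breaking bonds have made 57% of their change in bond order on average. As for the look of the transition state, the blind forecast that the transition state would be central holds: this is a central transition state.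

What happens at the sulfur atom? The calculation has S7 with a charge of 1.92 e at the reactant end of the path and S7 with a charge of 1.52 e at the transition state.

What remains is the cost of the step. Unless something else is named, an energy here is an electronic energy at ωB97M-V/def2-TZVP on geometries from B3LYP-D3(BJ)/def2-SVP in the gas phase, and a barrier is counted from the reactant at its lowest located minimum. The path has a single stage. Between the two sides of the reaction the calculation places a reaction energy of 16.2 kcal/mol in electronic energy between the separate, relaxed molecules of the two sides at ωB97M-V/def2-TZVP//B3LYP-D3(BJ)/def2-SVP in the gas phase. For the step itself it arrives at a barrier in electronic energy above the reactant at its lowest located minimum at ωB97M-V/def2-TZVP//B3LYP-D3(BJ)/def2-SVP in the gas phase that comes to 34.3 kcal/mol. The blind forecast of 35.0 kcal/mol for the barrier in electronic energy above the reactant at its lowest located minimum at ωB97M-V/def2-TZVP//B3LYP-D3(BJ)/def2-SVP in the gas phase was 0.7 kcal/mol too high, which counts as a hit.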